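`COC(=O)[CH:1]=[N+:9]=[N-:8].CCS(=O)(=O)[C:5]#[N:3]`

The question: as the group on C1 of a diazo compound is changed, which computed quantities change along with the barrier of its ring closure onto a sulfonyl nitrile?

The one position that varies is C1, the diazo carbon, and four groups are tried there: methoxycarbonyl in `COC(=O)C=[N+]=[N-]`, acetyl in `CC(=O)C=[N+]=[N-]`, hydrogen in `C=[N+]=[N-]` and methyl in `CC=[N+]=[N-]`. Each of them meets the same nitrile, `CCS(=O)(=O)C#N`. For the methoxycarbonyl member the step is drawn as `COC(=O)[CH:1]=[N+:9]=[N-:8].CCS(=O)(=O)[C:5]#[N:3]>>CCS(=O)(=O)[C:5]1=[N:3][N:8]=[N:9][C@@H:1]1C(=O)OC`.

All four members share this step. Two bonds form, C1-C5 and N8-N3, and the reacting atoms make a ring of five atoms at the transition state. C1-N9 drops to a single bond. C5-N3 is drawn as a triple bond in the nitrile and as a double bond in the ring. Nothing breaks outright, and the ethylsulfonyl group stays on C5 throughout.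

The varied group sits directly on C1, one of the two carbons that become joined. As drawn, the members fall into two pairs. The methoxycarbonyl and acetyl members carry a carbonyl carbon bonded to C1, and the hydrogen and methyl members carry none. The transition states of the methoxycarbonyl and acetyl members are s-cis, with the oxygen of the non-reacting carbonyl group on the same side of its bond to C1 as the double bond C1-N9.

Two questions are open: how high is each barrier, and what changes with it? Energies are given in electronic energy at ωB97M-V/def2-TZVP//B3LYP-D3(BJ)/def2-SVP in the gas phase, unless something else is named, and a barrier is counted from the separated molecules. As for the barriers, in rising order of the barrier in electronic energy above the separated molecules at ωB97M-V/def2-TZVP//B3LYP-D3(BJ)/def2-SVP in the gas phase: the methyl member, 2.3 kcal/mol; the hydrogen member, 5.1 kcal/mol; the methoxycarbonyl member, 12.0 kcal/mol, and the acetyl member, 12.3 kcal/mol, about the same. Across the four members the calculation gives a range of 10.0 kcal/mol between the lowest and the highest value of the barrier in electronic energy above the separated molecules at ωB97M-V/def2-TZVP//B3LYP-D3(BJ)/def2-SVP in the gas phase in the series.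

Now the reaction energies. In rising order of the reaction energy in electronic energy between the separate, relaxed molecules of the two sides at ωB97M-V/def2-TZVP//B3LYP-D3(BJ)/def2-SVP in the gas phase: the methyl member, -28.0 kcal/mol; the hydrogen member, -24.8 kcal/mol; the methoxycarbonyl member, -13.5 kcal/mol, and the acetyl member, -13.2 kcal/mol, about the same. Does the reaction energy go along with the barrier here?

Among the four members, in every pair that differs in both, the lower barrier in electronic energy above the separated molecules at ωB97M-V/def2-TZVP//B3LYP-D3(BJ)/def2-SVP in the gas phase goes with the lower reaction energy between the separate, relaxed molecules of the two sides.

Next come the lengths of the two new bonds at the transition state, starting with C1-C5. In rising order of the length of C1-C5 at the transition state: the acetyl member, 1.92 Å, and the methoxycarbonyl member, 1.94 Å, about the same; the hydrogen member, 1.98 Å; the methyl member, 2.03 Å. Does the C1-C5 distance go along with the barrier here?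

Among the four members, in every pair that differs in both, the lower barrier in electronic energy above the separated molecules at ωB97M-V/def2-TZVP//B3LYP-D3(BJ)/def2-SVP in the gas phase goes with the longer C1-C5 distance at the transition state.

The other new bond, N8-N3, comes next. In rising order of the length of N8-N3 at the transition state: the acetyl member, 2.43 Å, and the methoxycarbonyl member, 2.44 Å, about the same; the methyl member, 2.59 Å, and the hydrogen member, 2.61 Å, about the same. Does the N8-N3 distance go along with the barrier here?

Among the four members, in every pair that differs in both, the lower barrier in electronic energy above the separated molecules at ωB97M-V/def2-TZVP//B3LYP-D3(BJ)/def2-SVP in the gas phase goes with the longer N8-N3 distance at the transition state; in one further pair the barrier differs though that distance does not.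

Bond orders are the last quantity to read. Bond orders are Wiberg bond orders in the IAO basis, at B3LYP-D3(BJ)/def2-SVP. How far has C1-C5 come at the transition state? In rising order of the share of its change in bond order that C1-C5 has made at the transition state: the methyl member, 37%, and the hydrogen member, 40%, about the same; the methoxycarbonyl member, 46%, and the acetyl member, 47%, about the same. And how far has N8-N3 come? N8-N3 stands at 21% of its change in bond order at the transition state of the methoxycarbonyl member, and N8-N3 stands at 21% of its change in bond order at the transition state of the acetyl member. N8-N3 stands at 16% of its change in bond order at the transition state of the hydrogen member, and N8-N3 stands at 15% of its change in bond order at the transition state of the methyl member.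

Which of the two new bonds has come further in each member? At the transition state of the methoxycarbonyl member, N8-N3 is less advanced than C1-C5, and C1-C5 is further along than N8-N3 at the transition state of the acetyl member. In the remaining pair, at the transition state of the hydrogen member, N8-N3 is less advanced than C1-C5, and at the transition state of the methyl member, N8-N3 is less advanced than C1-C5.

Where on the path does the saddle point stand? The transition state is early in all four members.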